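The bonds in question in `Fc1c(-c2ccc(/C=N/N3CCS(=O)(CC3)=O)c([c:8]2)OC[CH:9]=[CH2:6])ccc(c1)N1C[C@H](CNC(C)=O)OC1=O>>C1S(=O)(CCN(C1)/N=C/c1c2OC[CH:9][CH2:6][c:8]2c(-c2ccc(cc2F)N2C[C@@H](OC2=O)CNC(C)=O)cc1)=O` are C6-C8 and C6-C9. C6-C8 forms, joining the terminal methylene carbon C6 of the allyl group to the radical ring carbon C8; C6-C9 drops to a single bond. The drawing shows an attack of an aryl radical on an allyl group that closes a six-membered ring. C8 is flanked by two substituted ring carbons: one bears the allyloxy oxygen, the other the fluorinated aryl group. From that oxygen, a methylene group links the ring to C9. In the product the radical centre is drawn on C9, which is bonded to C6 and to the methylene group next to the oxygen. How far apart are C6 and C8 at the saddle? How far has C6-C9 changed there? How high is the barrier to this ring closure, and what is the reaction energy? The forming bond appears with C6-C8 measuring 2.33 Å at the saddle point, and the double bond of the allyl group with C6-C9 measuring 1.35 Å at the saddle. That same double bond enters the comparison with a C6-C9 separation of 1.32 Å at the start of the path. The computed single bonds come to C6-C8 measuring 1.51 Å at the product end of the path and C6-C9 measuring 1.48 Å at the product end of the path. Now the energies: the scale is gas-phase free energy (298 K, 1 atm, Grimme's treatment of low modes), from the minimum on the reactant side. Behind the energies and coordinates stands OrbMol v2, a neural network potential. The ring closure has a 6.9 kcal/mol barrier. The calculation assigns the step a reaction energy of -36.1 kcal/mol between the minima at either end. The path was followed from one starting conformer. The potential approximates ωB97M-V with def2-TZVPD.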